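In `C=[C:6]=[CH:7]C/[C:8](N)=[CH:3]/O>>C=[C:6]1[CH:7]2C[C:8]2(N)[CH:3]1O`, the bonds to make are C8-C7 and C3-C6, and the bonds to take down to single bonds are C8-C3 and C7-C6. The steps of one class all share one pattern of changing bonds between the same elements; in this step two carbon-carbon bonds form and two carbon-carbon double bonds become single bonds; the members are steps that start from one molecule, taken from a public data set and computed anew. The sorting looks at the changing bonds and at which of them share an atom, at nothing beyond in the molecule; the members hold up to 9 non-hydrogen atoms. The reactant is an open chain with an allene at one end: a terminal methylene double-bonded to C6, and C6 double-bonded to C7, which carries one hydrogen. A single methylene links C7 to C8. C8 bears an amino group and is double-bonded to C3; C3 bears a hydroxyl group and one hydrogen. C7 and C8 are the two carbons on the linking methylene, and C6 and C3 are their neighbours along the chain. In the product, C8-C7 closes a three-membered ring with the linking methylene, and C3-C6 closes a four-membered ring that shares the C8-C7 bond with it. C8 now bears the amino group at a ring fusion, C7 its hydrogen at the other, C3 the hydroxyl group and a hydrogen on the four-membered ring, and C6 an exocyclic double bond to the terminal methylene. Barriers from the minimum at the reactant end of the path, in electronic energy, in the gas phase, on geometries optimised at B3LYP-D3(BJ)/def2-SVP. This step's barrier reads 28.3 kcal/mol at B3LYP/def2-SVP and 26.5 kcal/mol at B3LYP-D3(BJ)/def2-SVP, a move by -1.8 kcal/mol. In its class, 53 steps computed alike, the same change comes to -0.3 kcal/mol in the median and to between -1.6 kcal/mol and +0.1 kcal/mol in eight of ten: this step lies under the lower end of that span. A small median move, -0.3 kcal/mol: the allowance is what to mind; the barrier at B3LYP-D3(BJ)/def2-SVP of a next step computed alike is estimated by its barrier at B3LYP/def2-SVP with the class's median added, give or take 1.3 kcal/mol: eight of ten or more of the counted steps lay inside. Left as it stands, this step's 28.3 kcal/mol at B3LYP/def2-SVP lies 1.8 kcal/mol from its barrier at B3LYP-D3(BJ)/def2-SVP; adding the median gives 28.0 kcal/mol and leaves 1.5 kcal/mol: outside the allowance. This step belongs to the 53 steps counted.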